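`CO[C:3]1=[CH:1]C[CH:7]=[CH:9]1.C1COC([CH:5]=[O:6])O1`

I start with the ring in which the bonds change. At the saddle point it holds six atoms, C1, C3, C9, C7, C5 and O6, and the step is `CO[C:3]1=[CH:1]C[CH:7]=[CH:9]1.C1COC([CH:5]=[O:6])O1>>CO[C:3]1=[CH:9][C@@H:7]2C[C@H:1]1[O:6][C@@H:5]2C1OCCO1`. The transition state is endo.

I read the left side. The five-membered carbon ring has a double bond between C1 and C3 and another between C7 and C9. C3 bears the methoxy group. A methylene links C1 and C7, and these two atoms are the ends of the diene. The partner is an aldehyde: C5 is double-bonded to O6, and C5 also bears a five-membered ring with two oxygens.

Now the bonds. C7-C5 forms. C1-O6 forms. C5-O6 drops to a single bond. C3-C1 drops to a single bond. C7-C9 drops to a single bond. C9-C3 rises to a double bond. The step drawn here, read from left to right, is a hetero-Diels-Alder reaction of a diene with a heterodienophile.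

The saddle point and the minima on both sides were optimised at B3LYP-D3(BJ)/def2-SVP. Every other level I use is a single point on those structures. So I have three questions. How high is the saddle point at the geometry's own level? What does each other level give? How far does each stand from the first number?

Here the level is B3LYP-D3(BJ)/def2-SVP in the gas phase, energies are told in electronic energy and a barrier is measured from the separated molecules, save where something else is named.

For the geometry's own level, I write down a 9.8 kcal/mol barrier in electronic energy above the separated molecules at B3LYP-D3(BJ)/def2-SVP in the gas phase. Next I change the basis set and get a 9.2 kcal/mol barrier in electronic energy above the separated molecules at B3LYP-D3(BJ)/6-31G(d)//B3LYP-D3(BJ)/def2-SVP in the gas phase. Then I change the functional and the basis set, and the calculation gives a 15.9 kcal/mol barrier in electronic energy above the separated molecules at ωB97X-D/6-311+G(d,p)//B3LYP-D3(BJ)/def2-SVP in the gas phase.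

Now the other end of the step, the product against the separated reactants. I begin again with the geometry's own level, which gives a reaction energy that comes to -16.5 kcal/mol in electronic energy between the separate, relaxed molecules of the two sides at B3LYP-D3(BJ)/def2-SVP in the gas phase. The second level brings a reaction energy that comes to -16.6 kcal/mol in electronic energy between the separate, relaxed molecules of the two sides at B3LYP-D3(BJ)/6-31G(d)//B3LYP-D3(BJ)/def2-SVP in the gas phase. The third level brings a reaction energy that comes to -15.3 kcal/mol in electronic energy between the separate, relaxed molecules of the two sides at ωB97X-D/6-311+G(d,p)//B3LYP-D3(BJ)/def2-SVP in the gas phase.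

Back to the barrier. I set each single point against the geometry's own level, in the same order as before.

With B3LYP-D3(BJ)/def2-SVP as the reference, B3LYP-D3(BJ)/6-31G(d)//B3LYP-D3(BJ)/def2-SVP moves the barrier, counted from the separated molecules, by no more than 0.6 kcal/mol, in electronic energy in the gas phase: the two values count as about the same.

I take the remaining level now. With B3LYP-D3(BJ)/def2-SVP as the reference, ωB97X-D/6-311+G(d,p)//B3LYP-D3(BJ)/def2-SVP gives a barrier, counted from the separated molecules, that is 6.1 kcal/mol higher, in electronic energy in the gas phase.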